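In `CCC[C:5]#[N+:3][S-:7].C[C:2]#[C:9]C=O>>CCC[c:5]1[n:3][s:7][c:2](C)[c:9]1C=O`, a propyl chain stands on C5, a methyl group on C2 and a formyl group on C9. N3 and S7 carry no substituent.

As drawn, from left to right, this step is a 1,3-dipolar cycloaddition of a nitrile sulfide to an alkyne.

Which atoms of the first molecule take part? `CCC[C:5]#[N+:3][S-:7]` is an open chain: the propyl chain, then C5, triple-bonded to N3, then S7 at the end. N3 bears the formal positive charge and S7 the formal negative charge. C5 and S7 are the two ends of this three-atom unit, and N3 stands between them, joined to both.

Which atoms of the second molecule take part? `C[C:2]#[C:9]C=O` has a line of four carbons: the methyl carbon, C2, C9 and the formyl carbon. C2 and C9 are the two carbons of the triple bond. Each bears one substituent and neither bears a hydrogen. The carbon-oxygen double bond of the formyl group is drawn unchanged on both sides.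

Which bonds change? Two bonds form. C5-C9 joins the propyl-bearing carbon to the formyl-bearing carbon, and S7-C2 joins the sulfur to the methyl-bearing carbon. C5-N3 and C9-C2, each drawn as a triple bond in the reactants, stand as ring bonds in the product.

What is new in the product? `CCC[c:5]1[n:3][s:7][c:2](C)[c:9]1C=O` holds a five-membered ring of three carbons, one nitrogen and one sulfur, and it carries no formal charges. Within the ring, C9 and its formyl group lie between C5 with the propyl chain and C2 with the methyl group.

Both barriers are electronic energies in the gas phase, counted from the separated molecules, on geometries from B3LYP-D3(BJ)/def2-SVP. Between B3LYP-D3(BJ)/def2-SVP and B3LYP-D3(BJ)/def2-TZVP this step's barrier moves by +2.5 kcal/mol: from 2.2 kcal/mol to 4.7 kcal/mol. Of its class 322 steps are computed alike: for them that move has a median of +2.3 kcal/mol, and eight of ten lie between +1.8 kcal/mol and +3.4 kcal/mol: this step lies inside that span. The barrier at B3LYP-D3(BJ)/def2-SVP with the class's median added came within 1.1 kcal/mol of the barrier at B3LYP-D3(BJ)/def2-TZVP in eight of ten or more of these steps: allow for as much on a next step of the class. For this step the sum is 4.5 kcal/mol and the barrier at B3LYP-D3(BJ)/def2-TZVP 4.7 kcal/mol: 0.2 kcal/mol apart, within the allowance; taken as it is, the barrier at B3LYP-D3(BJ)/def2-SVP misses that at B3LYP-D3(BJ)/def2-TZVP by 2.5 kcal/mol; this step is itself among the 322 steps counted.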